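The nitrile sulfide `[CH:8]#[N+:1][S-:9]` is a three-atom chain with a hydrogen on its terminal carbon C8, a formal positive charge on N1 and a formal negative charge on the terminal sulfur S9. Its partner `CC(=O)c1ccc([C:4]#[CH:2])cc1` is a terminal alkyne: C2 carries one hydrogen, and C4 carries a benzene ring whose para position holds an acetyl group. The step as drawn is `[CH:8]#[N+:1][S-:9].CC(=O)c1ccc([C:4]#[CH:2])cc1>>CC(=O)c1ccc(-[c:4]2[cH:8][n:1][s:9][cH:2]2)cc1`. As drawn, from left to right, this step is a 1,3-dipolar cycloaddition of a nitrile sulfide to an alkyne. The product `CC(=O)c1ccc(-[c:4]2[cH:8][n:1][s:9][cH:2]2)cc1` is a single molecule with a five-membered ring of three carbon atoms, one nitrogen atom and one sulfur atom. Two bonds form: C8-C4 joins the carbon end of the chain to the aryl-bearing alkyne carbon, and S9-C2 joins the sulfur end to the alkyne carbon that bears hydrogen. No bond breaks as drawn, and the product holds every atom of both reactants. C8-N1 and C4-C2 are triple bonds on the reactant side; in a Kekulé drawing of the ring each is a double bond. The formal charges on N1 and S9 are absent from the product. Everything here is at B3LYP-D3(BJ)/def2-SVP in the gas phase, the geometries and harmonic frequencies too; for both reaction energies the reactant side's energy is taken off the product side's: a difference between the separate, relaxed molecules of the two sides; the class is one in which two molecules become one. This step's reaction energy is -83.6 kcal/mol in electronic energy and -78.3 kcal/mol with zero-point energy: a correction of +5.3 kcal/mol. Every vibration keeps some energy even at absolute zero, its zero-point energy; where two molecules join, part of their translation and rotation turns into new vibrations, which add to the product side's zero-point energy. For the 22,029 computed steps of whatever class in which two molecules become one, the largest with 28 non-hydrogen atoms, the corrections have their median at +4.5 kcal/mol; +3.4 kcal/mol to +5.6 kcal/mol holds four in five; for a similar step of a class not counted here: add 4.5 kcal/mol to its electronic reaction energy; margin 1.1 kcal/mol. That margin comes from the classes counted, most of them cycloadditions, and holds less often outside them. Within the class, over 396 counted steps, the correction has its median at +4.1 kcal/mol; +3.6 kcal/mol to +4.8 kcal/mol holds four of five; this step's own correction lies over that range. To estimate the reaction energy with zero-point energy of a further step of this class, add 4.1 kcal/mol to its electronic reaction energy and allow 0.7 kcal/mol, as far as that range reaches from the median; a margin here is on the correction alone, not on the reaction energy's own accuracy. This step by the coarser rule: -79.1 kcal/mol, against -78.3 kcal/mol from the calculation, a gap of 0.8 kcal/mol, inside that rule's margin of 1.1 kcal/mol. The class's rule yields -83.6 kcal/mol plus 4.1 kcal/mol, that is -79.5 kcal/mol, and leaves 1.2 kcal/mol to the computed -78.3 kcal/mol: outside the class's margin of 0.7 kcal/mol; on this step the rule by the count of molecules is the closer of the two.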